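What could the forecaster see? Only the drawn structures, the list of bonds that change, and the method to be used. It saw no energy, no distance and no bond order from the calculation.

What do the structures show? The reactant is `[H]/N=[C:3](/N)[C:1](=O)/[C:6](N)=[N:2]/N` and the product is `[H]/N=[C:3](/N)[N:2](N)[C:6](N)=[C:1]=O`. In the reactant the amidine carbon C3 is bonded to the carbonyl carbon C1. In the product it is bonded to the nitrogen N2, which carries an amino group. Between the two pictures C3-N2 forms and C1-C3 breaks. C1-C6 rises to a double bond, and C6-N2 drops to a single bond. The reacting atoms C1, C3, N2 and C6 make up a ring of four atoms at the saddle point.

How did the forecaster reason toward a barrier? The forecaster judged C3 to be a willing migrating group, and it thought that the nitrogen substituents on C3 could carry positive charge. It reasoned that the amino groups on N2 and on C6 would help as well. The forecaster argued that a shift of this kind through four centres should nonetheless be costly. It also expected the product to give up the conjugation of the reactant.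

What did it picture for the geometry? The forecaster expected both partial bonds to be long, with the breaking bond a little longer than the forming one. On the position of the transition state, its guess was central.

Whose numbers come next? The saddle point and the energies, at B3LYP-D3/TZVP, come from the RGD1 data set, which assigned the saddle point to this reaction with a trained classifier and reports no path followed from it at a DFT level; ours, on the data set's geometries, are the bond orders and charges, at B3LYP-D3(BJ)/def2-SVP. For the energies, barriers are counted from the reactant as the data set optimised it on its own; unless something else is named they are given in electronic energy, in the gas phase, at B3LYP-D3/TZVP.

What does the saddle point look like? The calculation gives lengths of 1.60 Å for C3-N2 and 2.01 Å for C1-C3 at the transition state.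

How are bond orders counted here? In what comes next, the charges are IAO charges and the bond orders are of Wiberg's kind, in the IAO basis, at B3LYP-D3(BJ)/def2-SVP on the data set's geometries. The calculation gives C3-N2 with a bond order of 0.75 at the transition state and C1-C3 with a bond order of 0.36. The two bonds inside the backbone appear as C1-C6 with a bond order of 1.17 and C6-N2 with a bond order of 1.23.

How far have the forming and breaking bonds changed? On each in turn: C3-N2 stands at 69% of its change in bond order, and C1-C3 stands at 62% of its change in bond order. The calculation also gives a synchronicity of 0.95 at the transition state.

How high is the climb? The calculation gives a barrier of 72.7 kcal/mol in electronic energy at B3LYP-D3/TZVP in the gas phase (above the reactant as the data set optimised it on its own).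

Where does the product stand? The calculation gives a reaction energy of 30.0 kcal/mol in electronic energy at B3LYP-D3/TZVP in the gas phase (between the molecules of the two sides, each as the data set optimised it on its own).

And the way back? For the back reaction the calculation gives a reverse barrier of 42.7 kcal/mol in electronic energy at B3LYP-D3/TZVP in the gas phase (above the product as the data set optimised it on its own).

What became of each item of the forecast? On the barrier: the blind forecast of 38.0 kcal/mol for the barrier in electronic energy at B3LYP-D3/TZVP in the gas phase (above the reactant as the data set optimised it on its own) came out 34.7 kcal/mol too low.

On the forming bond: the blind forecast of 1.95 Å for C3-N2 at the transition state came out 0.35 Å too long.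

On the breaking bond: the forecast of 2.05 Å for C1-C3 came out 0.04 Å too long, which counts as a hit.

On the position of the saddle point: the blind forecast that the transition state would be central does not hold: this is a late transition state.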